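Question: how does `CC(=O)OCCC#N` split on heating into `CC(=O)O` and `C=CC#N`, what does the transition state look like, and what does the step cost?

Start from the structure as drawn, `C[C:4](=[O:9])[O:2][CH2:7][CH2:5]C#N`. The ester group joins the acyl carbon C4, which bears a methyl group and the carbonyl oxygen O9, through the oxygen O2 to the methylene carbon C7. Next to C7 sits C5, which carries the cyano group and the hydrogen H5. To reach the two products, H5-O9 forms, H5-C5 breaks and C7-O2 breaks. C5-C7 rises to a double bond, which gives the alkene of the nitrile product, while C4-O9 drops to a single bond and C4-O2 rises to a double bond. The reacting atoms H5, C5, C7, O2, C4 and O9 make up a ring of six atoms.

Somebody who sees only these structures can reason as follows. The forecaster took the step to be a cyclic thermal elimination in which the carbonyl oxygen pulls the hydrogen off the carbon next to the methylene group while the alkyl carbon-oxygen bond gives way. The forecaster reasoned that the cyano group should stabilise negative charge building up on its carbon as the hydrogen leaves. From that one would expect the hydrogen transfer to run ahead of the carbon-oxygen cleavage, with the breaking bond from carbon to the hydrogen stretched beyond its midpoint and the hydrogen sitting somewhat closer to oxygen than to carbon. The same effect should, the forecaster thought, bring the barrier below that of a plain alkyl ester. The conjugated alkene in the product was expected to add a thermodynamic push. With the carbon-oxygen bond only partway broken and the hydrogen transfer a bit past its midpoint, the forecaster called the position of the transition state central.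

Now the calculation, at B3LYP-D3(BJ)/def2-SVP in the gas phase. On the course of the reaction, the path runs in one stage. The saddle point shows H5-O9 at 1.14 Å and H5-C5 at 1.50 Å and C7-O2 at 1.76 Å at the transition state, and the ring there has an angle H5-C5-C7-O2 of 10° at the transition state. For the distances at the start, this level gives H5-C5 measuring 1.10 Å at the reactant end of the path and C7-O2 measuring 1.43 Å. By bond order, H5-C5 has come 65% of the way from its reactant to its product Wiberg bond order at the transition state, and C7-O2 has come 42% of the way from its reactant to its product Wiberg bond order. As for the new bond, H5-O9 has come 61% of the way from its reactant to its product Wiberg bond order. The charges speak to the question of the carbanion: the calculation gives C5 carrying an IAO charge of -0.29 e at the reactant end of the path and then C5 carrying an IAO charge of -0.42 e at the transition state. The cost of the step at this level is a barrier of 42.2 kcal/mol in electronic energy above the minimum at the reactant end of the path, and the step ends with a reaction energy of 11.4 kcal/mol in electronic energy.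

The verdicts, guess by guess. On the energy: the forecast of 44.0 kcal/mol for the barrier in electronic energy came out 1.8 kcal/mol too high, which counts as a hit. On the forming bond: the blind forecast of 1.25 Å for H5-O9 at the transition state came out 0.11 Å too long, which counts as a hit. On the breaking bond at H5: the forecast of 1.40 Å for H5-C5 came out 0.10 Å too short, which counts as a hit. On where the saddle point lies: the blind forecast that the transition state would be central holds: this is a central transition state.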